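The forecaster could see two drawn reactants, `C[CH:4]=O` and `C=[C:3]=[C:8](C)N`, the drawn product `C=[CH:3][C@:8](C)(N)[C:4](C)=O`, and the list of bonds that change. It could see no optimised geometry, no energy and no bond order. The structures themselves say this much. H4 sits on the carbonyl carbon C4 in the aldehyde, and on C3 in the product. C8 carries a methyl group and an amino group on both sides of the equation, and in the product it also carries the acetyl carbon C4. So C3-H4 forms, C8-C4 forms and C4-H4 breaks, while C8-C3, drawn double in the allene, drops to a single bond. The four reacting atoms form a ring of four atoms at the transition state.

From this the forecaster reasoned toward a barrier. It thought that a four-membered arrangement of this kind should be electronically unfavourable and costly to reach. The forecaster argued that several features should soften the cost. The bond from C4 to hydrogen was thought to be relatively weak, and the allene was thought to be a high-energy partner. The forecaster reasoned that donation from the amino group would polarise the double bond in a manner that only partly suits the addition. A barrier somewhat below that of simple four-centre additions was therefore expected.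

On geometry, the forecaster expected H4 to sit roughly between its two carbon partners, with C4-H4 stretched accordingly. It reasoned that the substituents on C8 should keep C4 at a distance, so the new carbon-carbon contact was expected to be long. With a partial hydrogen transfer and a long carbon-carbon contact, the forecaster judged that the transition state would be central.

The energies are electronic energies at B3LYP-D3/TZVP in the gas phase, each side as the set optimised it, each molecule on its own: the energies and the saddle point come from the RGD1 data set, which assigned the saddle point to this reaction with a trained classifier and reports no path followed from it at a DFT level. Ours are the bond orders (Wiberg, IAO basis) and the IAO charges, at B3LYP-D3(BJ)/def2-SVP on the set's geometries.

The geometry of the four-membered ring comes before the energies. For the new carbon-carbon contact the optimised saddle point has a C8-C4 distance of 1.90 Å at the transition state; the forecast of 2.15 Å for C8-C4 was 0.25 Å too long. The aldehydic bond appears with a C4-H4 distance of 1.28 Å, and here the forecast of 1.45 Å for C4-H4 was 0.17 Å too long. The remaining contact of H4 is described by a C3-H4 distance of 1.51 Å.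

The bond orders describe the same picture in another currency. On how much each has changed: C8-C4 has made 56% of its change in bond order, C4-H4 has made 40% of its change in bond order, and C3-H4 has made 30% of its change in bond order. For the two forming bonds, the bond order of C8-C4 at the transition state, 0.51, is larger than that of C3-H4, 0.28. The three forming and breaking bonds have made 42% of their change in bond order on average at the transition state. As to the position of the saddle point, the blind forecast that the transition state would be central holds: this is a central transition state.

The energies remain. The balance between the two sides is a reaction energy that comes to -31.8 kcal/mol. For the back reaction the data set implies a reverse barrier above the product that comes to 87.3 kcal/mol. In the forward direction the calculation finds a barrier of 55.5 kcal/mol above the separate reactants; the blind forecast of 65.0 kcal/mol for the barrier was 9.5 kcal/mol too high.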